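At the reactant end of the path stand two molecules, nitrous oxide and an alkene. The reaction as drawn is `[N-:7]=[N+:9]=[O:5].C1CC([C:1]2=[CH:3]CCCC2)C1>>C1CC([C@:1]23CCCC[C@H:3]2[O:5][N:9]=[N:7]3)C1`. Nitrous oxide is a chain of three atoms, with N9 in the middle, N7 at one end and O5 at the other; N7 carries the formal negative charge and N9 the formal positive charge. The alkene is a six-membered carbon ring with one double bond, between C1 and C3. C1 also bears a cyclobutyl group, a ring of four carbons, and C3 bears a hydrogen. The step drawn here, read from left to right, is a 1,3-dipolar cycloaddition of nitrous oxide to an alkene.

The drawn product shows what must change. O5-C3 is a new bond and N7-C1 is a new bond, so two bonds form, and a ring of five atoms closes through C1, C3, O5, N9 and N7. C3-C1 drops to a single bond, and O5-N9 drops to a single bond. The new ring shares C1 and C3 with the six-membered ring, and C1 keeps its cyclobutyl group.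

To follow these atoms along the path, two conventions are needed. Here the level is B3LYP-D3(BJ)/def2-SVP in the gas phase, energies are told in electronic energy and a barrier is measured from the complex of the two partners, save where something else is named. Charges are IAO charges and bond orders are Wiberg bond orders in the IAO basis.

How far apart do O5 and C3, and N7 and C1, stand at a point near the start of the stretch in which the bonds change? 23% into the stretch of the path in which the bonds change, the electronic energy at B3LYP-D3(BJ)/def2-SVP in the gas phase stands at 24.9 kcal/mol above the complex of the two partners; O5-C3 is 2.30 Å long (bond order 0.15), N7-C1 is 2.22 Å long (0.19).

Where along the making of O5-C3 and N7-C1 does the transition state lie? The transition state comes at 44% of the stretch of the path in which the bonds change. The climb that carries N7 toward C1 comes to a 28.8 kcal/mol barrier at B3LYP-D3(BJ)/def2-SVP in the gas phase, in electronic energy, above the complex of the two partners. Beside it, for the same saddle point at O5-C3 and N7-C1, stands a 33.1 kcal/mol barrier at ωB97M-V/def2-TZVP//B3LYP-D3(BJ)/def2-SVP in the gas phase, in electronic energy, above the complex of the two partners.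

How far have O5-C3 and N7-C1 come on their way at that saddle point? Early or late is judged here by the bond orders: on average the two forming bonds have come 41% of their way at the transition state (early under 40%, late over 60%), which makes it central; the place on the way, in per cent of the stretch, is a second measure. Along the path the bonds change in one stage.

How long are O5-C3 and N7-C1 at a point beyond the transition state? 76% into the stretch of the path in which the bonds change, the electronic energy at B3LYP-D3(BJ)/def2-SVP in the gas phase stands at 17.8 kcal/mol above the complex of the two partners; O5-C3 is 1.82 Å long (bond order 0.66), N7-C1 is 1.69 Å long (0.79).

The path goes on beyond the point at 76% of that stretch: the energy there is still 20.9 kcal/mol above the minimum at the product end of the path. The step has a -3.1 kcal/mol reaction energy at B3LYP-D3(BJ)/def2-SVP in the gas phase, in electronic energy, between the minima at the two ends of the path.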